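Which atoms react in this step, and what does each side look like?

Start with the drawing, `CC[N+:8](=[CH2:3])[O-:6].C/[N:4]=[CH:7]/CC(F)(F)F>>CC[N:8]1[CH2:3][N:4](C)[C@@H:7](CC(F)(F)F)[O:6]1`, and with the groups on the reacting atoms. N8 carries an ethyl group, C3 is a methylene end, N4 carries a methyl group, and C7 carries one hydrogen and a trifluoroethyl group.

As drawn, from left to right, this step is a 1,3-dipolar cycloaddition of a nitrone to an imine.

The nitrone, `[CH2:3]=[N+:8]([O-:6])CC`, has N8 as its middle atom: a double bond joins N8 to C3, a single bond joins it to O6, and the formal positive charge stands on N8 with the formal negative charge on O6. The imine, `C/[N:4]=[CH:7]/CC(F)(F)F`, has a double bond between N4 and C7. The product side holds one molecule, `CC[N:8]1[CH2:3][N:4](C)[C@@H:7](CC(F)(F)F)[O:6]1`, a neutral five-membered ring of two nitrogens, two carbons and one oxygen, running N8, C3, N4, C7, O6 and back to N8. Two bonds are new: C3-N4 forms, and O6-C7 forms. No bond is gone outright: C3-N8 drops to a single bond, and N4-C7 drops to a single bond. In the product C7 bears O6, N4, its hydrogen and the trifluoroethyl group, four different substituents, and the drawing fixes its configuration.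

By reaction energy is meant the difference between the separate, relaxed molecules of the two sides; the energies are electronic, in the gas phase; only the level of the energy changes: the geometries are those of B3LYP-D3(BJ)/def2-SVP. From B3LYP-D3(BJ)/def2-SVP to B3LYP-D3(BJ)/def2-TZVP this step's reaction energy goes from -23.9 kcal/mol to -15.2 kcal/mol; that is a shift of +8.7 kcal/mol. In this class, with 73 steps counted, the median shift is +7.7 kcal/mol and eight of ten fall between +6.9 kcal/mol and +9.6 kcal/mol; this step is among those counted and lies inside that span. On a further step of the class, the class's rule gives its reaction energy at B3LYP-D3(BJ)/def2-TZVP as the one at B3LYP-D3(BJ)/def2-SVP plus 7.7 kcal/mol, usually to within 1.9 kcal/mol (how far the span above reaches from its median); it is the shift's spread that the margin measures: how near either level comes to the true value is another matter. Applied to this step, the rule turns -23.9 kcal/mol into -16.2 kcal/mol (plus 7.7 kcal/mol); at B3LYP-D3(BJ)/def2-TZVP the calculation gives -15.2 kcal/mol, 1.0 kcal/mol away, inside the margin.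

How often such an estimate holds was counted on some computed cases of the class; for further cases it may hold less often.

This step's reaction energy is better taken from ωB97M-V/def2-TZVP, which on the same geometries gives -26.2 kcal/mol.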